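Take the structures as drawn: `CC[C:6](=O)[O:4]/[C:2](C)=[N:1]/c1ccccc1Cl>>CC[C:6](=O)[N:1](c1ccccc1Cl)[C:2](C)=[O:4]`. On the left, C6 carries an ethyl group and a carbonyl oxygen, and its remaining bond goes to O4. O4 is bonded to C2, which also bears a methyl group and is joined to N1 by a double bond. N1 carries a benzene ring with chlorine on the carbon next to the point of attachment.

What has to change? The bond N1-C6 forms and the bond O4-C6 breaks. C2-O4 rises to a double bond, and C2-N1 drops to a single bond. On the right, N1 carries the ring and both carbonyl carbons, C2 and C6. As drawn, from left to right, this step is a Mumm rearrangement.

How high is the saddle point between these two ends, and how many numbers can answer that? Unless something else is named, barriers are counted from the reactant at its lowest located minimum and given in electronic energy, in the gas phase, at ωB97M-V/def2-TZVP//B3LYP-D3(BJ)/def2-SVP. The calculation gives an 18.3 kcal/mol barrier in electronic energy above the reactant at its lowest located minimum at ωB97M-V/def2-TZVP//B3LYP-D3(BJ)/def2-SVP in the gas phase.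

What becomes of this number as the kind of energy is varied? Zero-point energy comes in next, and the step has a 17.5 kcal/mol barrier in electronic energy with zero-point energy above the reactant at its lowest located minimum at ωB97M-V/def2-TZVP//B3LYP-D3(BJ)/def2-SVP in the gas phase. Enthalpy is the next kind, with a 17.3 kcal/mol barrier in enthalpy above the reactant at its lowest located minimum at ωB97M-V/def2-TZVP//B3LYP-D3(BJ)/def2-SVP in the gas phase.

What does free energy make of it? The free energy of activation is the difference in Gibbs free energy between the transition state and the reactant, the quantity that enters the rate constant of the step. The harmonic treatment yields an 18.3 kcal/mol barrier in free energy (harmonic, 1 atm) above the reactant at its lowest located minimum at ωB97M-V/def2-TZVP//B3LYP-D3(BJ)/def2-SVP in the gas phase. The low modes can be handled apart, which yields an 18.0 kcal/mol barrier in free energy (low modes after Grimme, 1 atm) above the reactant at its lowest located minimum at ωB97M-V/def2-TZVP//B3LYP-D3(BJ)/def2-SVP in the gas phase.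

Which standard state applies? For the harmonic treatment, the other choice yields an 18.3 kcal/mol barrier in free energy (harmonic, 1 M) above the reactant at its lowest located minimum at ωB97M-V/def2-TZVP//B3LYP-D3(BJ)/def2-SVP in the gas phase. For the treatment of the low modes, it yields an 18.0 kcal/mol barrier in free energy (low modes after Grimme, 1 M) above the reactant at its lowest located minimum at ωB97M-V/def2-TZVP//B3LYP-D3(BJ)/def2-SVP in the gas phase.

From where is the count made? One molecule rearranges here, so there are no separate partners to count from. The minimum at the reactant end of the path is a starting point of its own, and from there the step has an 18.3 kcal/mol barrier in electronic energy above the minimum at the reactant end of the path at ωB97M-V/def2-TZVP//B3LYP-D3(BJ)/def2-SVP in the gas phase.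

Where does the step lead? The path has a reaction energy of -14.3 kcal/mol in electronic energy between the minima at the two ends of the path at B3LYP-D3(BJ)/def2-SVP in the gas phase. The step has a reaction energy of -12.8 kcal/mol in electronic energy between the minima at the two ends of the path at ωB97M-V/def2-TZVP//B3LYP-D3(BJ)/def2-SVP in the gas phase.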